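Which bonds change in the step `C/[C:6]([N:7]=[C:1]=N)=[C:2](/C)O>>[H]/N=[C:1]1/[N:7]=[C:6](C)[C:2]1(C)O`, and what barrier does it have? The bonds change in a ring of four reacting atoms at the saddle point: C1, C2, C6 and N7. This step is classed by the bonds that change in it: a carbon-carbon bond forms, a carbon-nitrogen single bond becomes a double bond, a carbon-carbon double bond becomes a single bond and a carbon-nitrogen double bond becomes a single bond; the other members are steps that start from one molecule, taken from a public data set and computed anew, that share this pattern. The class takes in which changing bonds share an atom and leaves out all else in a structure; in size the members go up to 10 non-hydrogen atoms.

The reactant is one open-chain molecule. C2 and C6 are joined by a double bond; C2 bears a methyl group and a hydroxyl group, and C6 bears a methyl group and N7. N7 is double-bonded to C1, and C1 is double-bonded to a terminal nitrogen that carries one hydrogen. C1 is the carbon between the two nitrogens, and C2 is the alkene carbon that carries the oxygen. The new bond C2-C1 forms between these two carbons. In the same step C2-C6 drops to a single bond, C6-N7 rises to a double bond and N7-C1 drops to a single bond. The product is a four-membered ring of three carbons and one nitrogen. C2 now has four single bonds, to C1, C6, the methyl group and the hydroxyl group, and the exocyclic double bond of C1 runs to the nitrogen that carries the hydrogen.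

In this class one molecule passes through the saddle point; its barriers here are measured from the minimum at the reactant end of the path, at B3LYP-D3(BJ)/def2-SVP, gas phase, on that level's own geometries and harmonic frequencies. Zero-point energy is what a molecule's vibrations keep at absolute zero; a barrier takes in its change from starting point to saddle point. With zero-point energy the barrier of this step reads 39.1 kcal/mol, in electronic energy 39.5 kcal/mol: they differ by the correction, -0.4 kcal/mol. -0.9 kcal/mol is the median correction over 190 of the class's steps, and -1.7 kcal/mol to -0.4 kcal/mol holds four in five of them; the step told here lies at the upper end of that range. To estimate a further step of this class, take 0.9 kcal/mol off its electronic barrier and expect to be within 0.8 kcal/mol, as for at least four in five counted steps. What the median correction gives here, 38.6 kcal/mol, misses the computed 39.1 kcal/mol by 0.5 kcal/mol: inside the margin.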